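`[N-:7]=[N+:2]=[O:4].CC(C)(C)O/[CH:8]=[CH:6]\C`

I start with the drawing. The alkene carbon C8 carries a tert-butoxy group through its oxygen. Its neighbour C6 carries a methyl group. Each of these carbons also bears one hydrogen. The other molecule is a chain of three atoms, with N7 at one end, N2 in the middle and O4 at the other end. Now the whole step: `[N-:7]=[N+:2]=[O:4].CC(C)(C)O/[CH:8]=[CH:6]\C>>CC(C)(C)O[C@@H:8]1[N:7]=[N:2][O:4][C@@H:6]1C`. I read off two new bonds. O4-C6 forms, and N7-C8 forms. The product ring has five atoms: C8, N7, N2, O4 and C6. As drawn, from left to right, this step is a 1,3-dipolar cycloaddition of nitrous oxide to an alkene.

What height of barrier should I look for? The forecaster reasoned that this chain is a sluggish partner. It thought the ends of the chain were weakly polarizable. It argued that closing the ring would give up a very stable linear arrangement. The forecaster reasoned that the alkoxy group would make C6 the nucleophilic end. It expected the terminal nitrogen to pair with C6 and the oxygen end to pair with C8. The forecaster judged the drawn pairing to be the mismatched one. It expected limited help from the alkoxy group, mainly through a raised frontier orbital energy of the alkene. For the reaction energy, the forecaster expected the two new bonds to form at the expense of the alkene pi bond and the delocalization of the chain. It also expected a weakly bound ring. The forecaster still expected the ring to lie under the separated molecules.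

Now I need numbers. Energies are given in electronic energy at ωB97M-V/def2-TZVP//B3LYP-D3(BJ)/def2-SVP in the gas phase and a barrier is counted from the separated molecules, unless something else is named. For the saddle point, the calculation gives a 30.2 kcal/mol barrier at ωB97M-V/def2-TZVP//B3LYP-D3(BJ)/def2-SVP in the gas phase, in electronic energy, above the separated molecules. The blind forecast of 29.0 kcal/mol for the barrier in electronic energy above the separated molecules at ωB97M-V/def2-TZVP//B3LYP-D3(BJ)/def2-SVP in the gas phase lies 1.2 kcal/mol under the calculated value and counts as a hit.

Now I change the method. Keeping the structures of the saddle point and of the minima on both sides as B3LYP-D3(BJ)/def2-SVP gave them, the barrier in electronic energy above the separated molecules in the gas phase is 24.3 kcal/mol at B3LYP-D3(BJ)/def2-SVP, 27.5 kcal/mol at B3LYP/6-31G(d), 25.4 kcal/mol at PBE0-D3(BJ)/def2-SVP, 29.5 kcal/mol at ωB97X-D/6-311+G(d,p) and 30.2 kcal/mol at ωB97M-V/def2-TZVP. I take each shift in turn. With B3LYP-D3(BJ)/def2-SVP as the reference, B3LYP/6-31G(d)//B3LYP-D3(BJ)/def2-SVP gives a barrier, counted from the separated molecules, that is 3.2 kcal/mol higher, in electronic energy in the gas phase. Next, with B3LYP-D3(BJ)/def2-SVP as the reference, PBE0-D3(BJ)/def2-SVP//B3LYP-D3(BJ)/def2-SVP gives a barrier, counted from the separated molecules, that is 1.1 kcal/mol higher, in electronic energy in the gas phase. Then, with B3LYP-D3(BJ)/def2-SVP as the reference, ωB97X-D/6-311+G(d,p)//B3LYP-D3(BJ)/def2-SVP gives a barrier, counted from the separated molecules, that is 5.2 kcal/mol higher, in electronic energy in the gas phase.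

Last I change the surroundings. At B3LYP-D3(BJ)/def2-SVP, in electronic energy, a conductor-like polarizable continuum model of toluene in place of the gas phase moves the barrier, counted from the separated molecules, by 0.2 kcal/mol: the two values count as about the same. Staying with this solvent, at B3LYP-D3(BJ)/def2-SVP, in electronic energy, the SMD (solvation model based on density) continuum model of toluene in place of the gas phase moves the barrier, counted from the separated molecules, by 1.0 kcal/mol: the two values count as about the same. I move to the other solvent. At B3LYP-D3(BJ)/def2-SVP, in electronic energy, a conductor-like polarizable continuum model of acetonitrile in place of the gas phase moves the barrier, counted from the separated molecules, by 0.1 kcal/mol: the two values count as about the same. Then, at B3LYP-D3(BJ)/def2-SVP, in electronic energy, the SMD (solvation model based on density) continuum model of acetonitrile in place of the gas phase lowers the barrier, counted from the separated molecules, by 1.6 kcal/mol.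

Now I follow the step to its end. The path shows a -2.3 kcal/mol reaction energy at B3LYP-D3(BJ)/def2-SVP in the gas phase, in electronic energy, between the minima at the two ends of the path. The step ends with a -8.9 kcal/mol reaction energy at ωB97M-V/def2-TZVP//B3LYP-D3(BJ)/def2-SVP in the gas phase, in electronic energy, between the minima at the two ends of the path. I also note a -12.7 kcal/mol reaction energy at ωB97M-V/def2-TZVP//B3LYP-D3(BJ)/def2-SVP in the gas phase, in electronic energy, between the separate, relaxed molecules of the two sides. The blind forecast of -18.0 kcal/mol for the reaction energy in electronic energy between the separate, relaxed molecules of the two sides at ωB97M-V/def2-TZVP//B3LYP-D3(BJ)/def2-SVP in the gas phase lies 5.3 kcal/mol under the calculated value.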